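In the step `O=[S@@:3](c1c(F)c(F)c(F)c(F)c1F)[O:2][CH2:7][C:1]#[CH:5]>>O=[S@:3](c1c(F)c(F)c(F)c(F)c1F)([CH:5]=[C:1]=[CH2:7])=[O:2]`, the sulfur atom S3 carries three groups: a pentafluorophenyl ring, an unlabelled oxygen, and O2. O2 links S3 to the methylene carbon C7, C7 is bonded to the alkyne carbon C1, and C1 is joined to the terminal carbon C5, which bears one hydrogen. The step drawn here, read from left to right, is a [2,3] rearrangement of a propargyl sulfinate to an allenyl sulfone. Read across the arrow, one bond forms, C5-S3, and one breaks, C7-O2. C1-C7 rises to a double bond, and so does O2-S3. C5-C1, a triple bond on the left, is drawn as a double bond on the right. The three carbons thus form an allene chain, attached to sulfur through C5.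

The saddle point between the two minima was located at B3LYP-D3(BJ)/def2-SVP, and there the reacting atoms S3, O2, C7, C1 and C5 form a ring of five atoms. The minima on both sides were optimised at the same level, and each other level named below is a single point on those structures. How high is the barrier at the level of the geometry? What does each other level give for the barrier and for the energy of the reaction? How far does each barrier lie from that of the geometry's own level?

The setting, unless another is named: electronic energy, B3LYP-D3(BJ)/def2-SVP, the gas phase; a barrier is measured from the reactant at its lowest located minimum. The step faces a 38.9 kcal/mol barrier in electronic energy above the reactant at its lowest located minimum at B3LYP-D3(BJ)/def2-SVP in the gas phase. A single point with the next level gives a 42.3 kcal/mol barrier in electronic energy above the reactant at its lowest located minimum at M06-2X/6-311+G(d,p)//B3LYP-D3(BJ)/def2-SVP in the gas phase. The same functional with another basis set gives a 36.7 kcal/mol barrier in electronic energy above the reactant at its lowest located minimum at M06-2X/def2-TZVP//B3LYP-D3(BJ)/def2-SVP in the gas phase. Moving to another functional, the calculation yields a 26.9 kcal/mol barrier in electronic energy above the reactant at its lowest located minimum at PBE0-D3(BJ)/def2-TZVP//B3LYP-D3(BJ)/def2-SVP in the gas phase. The remaining single point gives a 32.7 kcal/mol barrier in electronic energy above the reactant at its lowest located minimum at ωB97X-D/def2-TZVP//B3LYP-D3(BJ)/def2-SVP in the gas phase.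

The energy of the whole step comes next, in the same order. The geometry's own level gives a reaction energy of 3.0 kcal/mol in electronic energy between the reactant and the product, each at its lowest located minimum at B3LYP-D3(BJ)/def2-SVP in the gas phase. The next entry is a reaction energy of 5.2 kcal/mol in electronic energy between the reactant and the product, each at its lowest located minimum at M06-2X/6-311+G(d,p)//B3LYP-D3(BJ)/def2-SVP in the gas phase. Then comes a reaction energy of -6.6 kcal/mol in electronic energy between the reactant and the product, each at its lowest located minimum at M06-2X/def2-TZVP//B3LYP-D3(BJ)/def2-SVP in the gas phase. The third single point yields a reaction energy of -15.1 kcal/mol in electronic energy between the reactant and the product, each at its lowest located minimum at PBE0-D3(BJ)/def2-TZVP//B3LYP-D3(BJ)/def2-SVP in the gas phase. The series closes with a reaction energy of -12.2 kcal/mol in electronic energy between the reactant and the product, each at its lowest located minimum at ωB97X-D/def2-TZVP//B3LYP-D3(BJ)/def2-SVP in the gas phase.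

Now the barriers again, each set against the geometry's own level. The two levels that share one functional come first. With B3LYP-D3(BJ)/def2-SVP as the reference, M06-2X/6-311+G(d,p)//B3LYP-D3(BJ)/def2-SVP gives a barrier, counted from the reactant at its lowest located minimum, that is 3.4 kcal/mol higher, in electronic energy in the gas phase. With B3LYP-D3(BJ)/def2-SVP as the reference, M06-2X/def2-TZVP//B3LYP-D3(BJ)/def2-SVP gives a barrier, counted from the reactant at its lowest located minimum, that is 2.2 kcal/mol lower, in electronic energy in the gas phase. Two levels with other functionals remain. With B3LYP-D3(BJ)/def2-SVP as the reference, PBE0-D3(BJ)/def2-TZVP//B3LYP-D3(BJ)/def2-SVP gives a barrier, counted from the reactant at its lowest located minimum, that is 12.0 kcal/mol lower, in electronic energy in the gas phase. With B3LYP-D3(BJ)/def2-SVP as the reference, ωB97X-D/def2-TZVP//B3LYP-D3(BJ)/def2-SVP gives a barrier, counted from the reactant at its lowest located minimum, that is 6.2 kcal/mol lower, in electronic energy in the gas phase.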